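`CCOc1cc[c:5]([O:10][CH2:6]/[CH:3]=[CH:8]/C)[cH:2][cH:9]1`

The question asks how high the barrier of this step is and how its value depends on the kind of energy and on the starting point of the count. Oxygen O10 sits on the ring carbon C5 and carries the methylene carbon C6. C6 is joined to C3, C3 is double-bonded to C8, and C8 bears a methyl group. The ring carbon C2 stands next to C5 and carries one hydrogen, C9 stands next to C2, and an ethoxy group sits on the ring carbon para to C5. The reaction as drawn is `CCOc1cc[c:5]([O:10][CH2:6]/[CH:3]=[CH:8]/C)[cH:2][cH:9]1>>CCOC1=[CH:9][C@H:2]([C@H:8](C)[CH:3]=[CH2:6])[C:5](=[O:10])C=C1`. C2-C8 forms and O10-C6 breaks in the same step. C5-O10 rises to a double bond, C6-C3 rises to a double bond, and C3-C8 drops to a single bond. At the saddle point the six atoms C5, O10, C6, C3, C8 and C2 lie roughly as in the boat form of cyclohexane. The step drawn here, read from left to right, is a Claisen-type [3,3]-sigmatropic rearrangement of an allyl vinyl or allyl aryl ether, sulfide or amine.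

The forecaster reasoned that the cost would lie in giving up the benzene ring while gaining a carbonyl and a carbon-carbon bond. The forecaster judged that the methyl on C8 would add to the barrier. A boat arrangement was thought to cost more than a chair. It reasoned that the ethoxy group should make the step a little less uphill. The forecaster concluded that loss of the ring should outweigh the carbonyl gain, so the step should be uphill.

Unless something else is named, barriers are counted from the reactant at its lowest located minimum and given in electronic energy, in the gas phase, at ωB97M-V/def2-TZVP//B3LYP-D3(BJ)/def2-SVP. The calculation finds a barrier that comes to 43.2 kcal/mol above the reactant at its lowest located minimum, in electronic energy at ωB97M-V/def2-TZVP//B3LYP-D3(BJ)/def2-SVP in the gas phase. The blind forecast of 36.0 kcal/mol for the barrier in electronic energy above the reactant at its lowest located minimum at ωB97M-V/def2-TZVP//B3LYP-D3(BJ)/def2-SVP in the gas phase was 7.2 kcal/mol too low.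

Next in the series of energies comes a barrier that comes to 41.2 kcal/mol above the reactant at its lowest located minimum, in electronic energy with zero-point energy at ωB97M-V/def2-TZVP//B3LYP-D3(BJ)/def2-SVP in the gas phase. Enthalpy brings a barrier that comes to 41.0 kcal/mol above the reactant at its lowest located minimum, in enthalpy at ωB97M-V/def2-TZVP//B3LYP-D3(BJ)/def2-SVP in the gas phase. Free energy brings a barrier that comes to 42.2 kcal/mol above the reactant at its lowest located minimum, in free energy (harmonic, 1 atm) at ωB97M-V/def2-TZVP//B3LYP-D3(BJ)/def2-SVP in the gas phase. Treating the low modes apart yields a barrier that comes to 41.8 kcal/mol above the reactant at its lowest located minimum, in free energy (low modes after Grimme, 1 atm) at ωB97M-V/def2-TZVP//B3LYP-D3(BJ)/def2-SVP in the gas phase. The standard state of a free energy is the reference pressure or concentration to which every species is referred, and for a dissolved species it is a concentration. The harmonic treatment at the molar standard state yields a barrier that comes to 42.2 kcal/mol above the reactant at its lowest located minimum, in free energy (harmonic, 1 M) at ωB97M-V/def2-TZVP//B3LYP-D3(BJ)/def2-SVP in the gas phase. The low-mode treatment there comes out as a barrier that comes to 41.8 kcal/mol above the reactant at its lowest located minimum, in free energy (low modes after Grimme, 1 M) at ωB97M-V/def2-TZVP//B3LYP-D3(BJ)/def2-SVP in the gas phase.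

The path itself starts at a minimum of its own. From there the saddle point stands at a barrier that comes to 41.8 kcal/mol above the minimum at the reactant end of the path, in electronic energy at ωB97M-V/def2-TZVP//B3LYP-D3(BJ)/def2-SVP in the gas phase.

The step leads to the ring ketone `C=C[C@@H](C)[C@H]1C=C(OCC)C=CC1=O`. The path ends at a reaction energy that comes to 8.9 kcal/mol between the minima at the two ends of the path, in electronic energy at ωB97M-V/def2-TZVP//B3LYP-D3(BJ)/def2-SVP in the gas phase. Another figure is a reaction energy that comes to 7.8 kcal/mol between the reactant and the product, each at its lowest located minimum, in electronic energy at ωB97M-V/def2-TZVP//B3LYP-D3(BJ)/def2-SVP in the gas phase. A third figure is a reaction energy that comes to 11.3 kcal/mol between the minima at the two ends of the path, in electronic energy at B3LYP-D3(BJ)/def2-SVP in the gas phase. The blind forecast of 7.0 kcal/mol for the reaction energy in electronic energy between the reactant and the product, each at its lowest located minimum at ωB97M-V/def2-TZVP//B3LYP-D3(BJ)/def2-SVP in the gas phase was 0.8 kcal/mol too low, which counts as a hit.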